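Notes for later, reading the drawing for what sits at the reacting atoms: `N[CH-:9][N+:7](O)=[CH2:8].[CH4:2]>>N[CH:9]([N:7](O)[CH3:8])[CH3:2]`. C9 bears an amino group, one hydrogen and the formal negative charge, and it is bonded to N7. N7 bears a hydroxyl group and the formal positive charge. C8 is a methylene end, joined to N7 by the drawn double bond. The other molecule is methane, `[CH4:2]`, with C2 as its carbon and H2 as the one hydrogen involved. Sorted by what happens to the bonds, this step stands with steps that start from two molecules, from a public data set, recomputed at one level, in which likewise a carbon-carbon bond forms, a carbon-hydrogen bond forms, a carbon-hydrogen bond breaks and a carbon-nitrogen double bond becomes a single bond. For the class it counts which bonds change and which of them share an atom, nothing else in the molecules; no member has more than 10 non-hydrogen atoms.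

So methane is split across the other molecule, at the two carbons on either side of N7. C2-H2 breaks. C9-C2 forms, which puts the carbon of methane on the atom that carries the amino group. C8-H2 forms, which puts the hydrogen on the methylene end. All of this belongs to one step, and the drawn double bond at N7 drops to a single bond in it. The product, `[CH3:2][CH:9](N)[N:7]([CH3:8])O`, is one neutral molecule with both formal charges gone. C9 now bears a methyl group built on C2, next to its amino group, its hydrogen and N7. C8 is now a methyl group on N7, with the former H2 as its third hydrogen.

Both barriers count from the separated molecules, at B3LYP-D3(BJ)/def2-SVP, with geometries and harmonic frequencies of that level, as ideal gases at 298.15 K and 1 atm each; in this class two molecules meet at the saddle point. A Gibbs free energy of activation adds to the electronic barrier the changes in zero-point energy, thermal enthalpy and, times minus the temperature, entropy. In free energy the barrier of this step reads 37.5 kcal/mol, in electronic energy 29.5 kcal/mol: they differ by the correction, +8.0 kcal/mol. At the saddle point the two partners travel and tumble as one body; the free motion that is lost shows in the entropy term, +9.8 kcal/mol by itself. Over 64 counted steps of the class: a median correction of +9.7 kcal/mol, +8.0 kcal/mol to +11.4 kcal/mol for four in five; this step's correction lies at the lower end of that range. The rule to carry over: electronic barrier plus 9.7 kcal/mol gives the barrier in free energy, within 1.7 kcal/mol for at least four in five counted steps. Applied here the rule yields 39.2 kcal/mol, the calculation 37.5 kcal/mol; that leaves 1.7 kcal/mol, which is inside the margin.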